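Which bonds have to be made and broken in `C[C:5](=O)[N:9](C)N[C:8](N)=[O:6]>>C[C:5](=O)[O:6][C:8]1(N)N[N:9]1C`? You have to make N9-C8 and C5-O6, and you have to break N9-C5. What is called its class here: steps of two public data sets, computed anew, whose bonds form, break and change in order between the same elements and in the same pattern as this one's.

Now read the reactant with me. It is an open chain with two nitrogens joined by a single bond. What sits on N9? Three things: a methyl group, the acetyl carbon C5, and the other nitrogen of the chain, which carries a hydrogen. C5 bears a methyl group and a doubly bonded oxygen. That oxygen has no label, and you will find it on C5 at both ends of the reaction. Now go to the far end of the chain. The hydrogen-bearing nitrogen is bonded to C8, and C8 bears an amino group and a doubly bonded oxygen, O6. So you are looking at two carbons, C5 and C8, each with a carbon-oxygen double bond, and a chain that links them through both nitrogens.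

What happens to those atoms? C5 parts from N9 and takes up O6, and N9 takes up C8. C8-O6 drops to a single bond. The nitrogen-nitrogen bond stays as drawn, and so does the bond from C8 to the hydrogen-bearing nitrogen.

What is new in the product? A ring of three atoms: C8, N9 and the hydrogen-bearing nitrogen. C8 now bears O6, the amino group and both ring nitrogens, and O6 links C8 to C5. At the saddle point, the reacting atoms C5, N9, C8 and O6 form a ring of four atoms.

Counted from the minimum at the reactant end of the path: electronic energies, gas phase, geometries from B3LYP-D3(BJ)/def2-SVP throughout. This step's barrier reads 66.9 kcal/mol at M06-2X/def2-TZVP and 66.3 kcal/mol at ωB97M-V/def2-TZVP, a move by -0.6 kcal/mol. Over 96 steps of the class, computed alike, that change has a median of -0.6 kcal/mol; its middle eight tenths run from -2.4 kcal/mol to +0.5 kcal/mol: this step lies inside that span. For a next step of this class computed alike: add the class's median to the barrier at M06-2X/def2-TZVP and allow for 1.8 kcal/mol: in eight of ten or more of these steps the sum lay that near the barrier at ωB97M-V/def2-TZVP. For this step the sum is 66.3 kcal/mol and the barrier at ωB97M-V/def2-TZVP 66.3 kcal/mol: 0.0 kcal/mol apart, within the allowance; with nothing added the two barriers lie 0.6 kcal/mol apart; this step is itself among the 96 steps counted.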